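The step to examine is `N#CC[C:8]#[N+:3][S-:9].CS(=O)(=O)/[N:5]=[CH:1]/C>>CS(=O)(=O)[N:5]1[S:9][N:3]=[C:8](CC#N)[C@@H:1]1C`. On the left, C8 carries the cyanomethyl group and is triple-bonded to N3, which bears S9; N3 has the formal positive charge and S9 the formal negative one. In the other partner, N5 carries the methanesulfonyl group and is double-bonded to C1, and C1 carries a methyl group and one hydrogen. What must change? Two bonds form, C8-C1 and S9-N5, and they close a five-membered ring of C1, C8, N3, S9 and N5. C1-N5 drops to a single bond, and C8-N3, drawn triple on the left, is drawn double on the right. The formal charges are gone in the product, and C1 has become a stereocentre.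

The step drawn here, read from left to right, is a 1,3-dipolar cycloaddition of a nitrile sulfide to an imine. This way round is one of two ways in which these two partners could add; calculation alone does not settle which way such partners take in an experiment.

What has to be known before any height is believed? Which structures it rests on, and at which level it was taken. The saddle point and the minima on both sides were optimised at B3LYP-D3(BJ)/def2-SVP, and every other level is a single point on those structures. How far does the barrier differ from one level to the next? And what height does each level assign? Here the level is B3LYP-D3(BJ)/def2-SVP in the gas phase, energies are told in electronic energy and a barrier is measured from the separated molecules, save where something else is named.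

Take the level that shares the basis set of the geometry's own level. From B3LYP-D3(BJ)/def2-SVP to ωB97X-D/def2-SVP//B3LYP-D3(BJ)/def2-SVP the barrier, counted from the separated molecules, rises by 5.2 kcal/mol; both barriers are in electronic energy in the gas phase. Another basis set under that name is the next thing to ask about. From B3LYP-D3(BJ)/def2-SVP to ωB97X-D/6-311+G(d,p)//B3LYP-D3(BJ)/def2-SVP the barrier, counted from the separated molecules, rises by 7.9 kcal/mol; both barriers are in electronic energy in the gas phase. That leaves one level. From B3LYP-D3(BJ)/def2-SVP to B3LYP/6-31G(d)//B3LYP-D3(BJ)/def2-SVP the barrier, counted from the separated molecules, rises by 14.0 kcal/mol; both barriers are in electronic energy in the gas phase.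

How high, then, is the saddle point at each of them? The geometry's own level comes to a barrier of 2.3 kcal/mol above the separated molecules, in electronic energy at B3LYP-D3(BJ)/def2-SVP in the gas phase. Next stands a barrier of 7.5 kcal/mol above the separated molecules, in electronic energy at ωB97X-D/def2-SVP//B3LYP-D3(BJ)/def2-SVP in the gas phase. Then comes a barrier of 10.2 kcal/mol above the separated molecules, in electronic energy at ωB97X-D/6-311+G(d,p)//B3LYP-D3(BJ)/def2-SVP in the gas phase. The remaining entry is a barrier of 16.3 kcal/mol above the separated molecules, in electronic energy at B3LYP/6-31G(d)//B3LYP-D3(BJ)/def2-SVP in the gas phase.

A sceptic also asks what separates the two ends of the step. The calculation finds a reaction energy that comes to -36.5 kcal/mol between the separate, relaxed molecules of the two sides, in electronic energy at B3LYP-D3(BJ)/def2-SVP in the gas phase. Next stands a reaction energy that comes to -41.2 kcal/mol between the separate, relaxed molecules of the two sides, in electronic energy at ωB97X-D/def2-SVP//B3LYP-D3(BJ)/def2-SVP in the gas phase. Then comes a reaction energy that comes to -38.3 kcal/mol between the separate, relaxed molecules of the two sides, in electronic energy at ωB97X-D/6-311+G(d,p)//B3LYP-D3(BJ)/def2-SVP in the gas phase. The remaining entry is a reaction energy that comes to -21.9 kcal/mol between the separate, relaxed molecules of the two sides, in electronic energy at B3LYP/6-31G(d)//B3LYP-D3(BJ)/def2-SVP in the gas phase.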